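Let us put the two partners on the board and read them. On the left stands `[CH:4]#[N+:2][S-:7]`: C4 carries one hydrogen and is joined to N2, N2 is joined to S7, the formal positive charge sits on N2 and the formal negative charge on S7. Next to it stands `O=C/[CH:8]=[CH:6]/c1ccco1`: C8 carries the carbonyl group, C6 carries the furan ring, and a double bond joins C8 to C6. Each of these two carbons also carries one hydrogen. Written out, the whole step is `[CH:4]#[N+:2][S-:7].O=C/[CH:8]=[CH:6]/c1ccco1>>O=C[C@H:8]1[CH:4]=[N:2][S:7][C@@H:6]1c1ccco1`.

The step drawn here, read from left to right, is a 1,3-dipolar cycloaddition of a nitrile sulfide to an alkene.

We read the changes off the drawing. Two bonds form, C4-C8 and S7-C6, and C8-C6 drops to a single bond. C4-N2 is drawn triple on the left and double on the right. In the product as drawn we count a five-membered ring, with the carbonyl group and the furan ring on neighbouring ring carbons. There S7 is joined to N2 and to C6, and C4 is joined to N2 and to C8.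

We need two conventions on the board now. Unless something else is named, an energy here is an electronic energy at B3LYP-D3(BJ)/def2-SVP in the gas phase, and a barrier is counted from the complex of the two partners. Bond orders are Wiberg bond orders in the IAO basis.

Our eyes go to C4-C8 and S7-C6. In the calculation, at 2% of the stretch of the path in which the bonds change the electronic energy at B3LYP-D3(BJ)/def2-SVP in the gas phase is 7.2 kcal/mol above the complex of the two partners, with C4-C8 at 2.65 Å (bond order 0.04), S7-C6 at 3.08 Å (0.06).

Where on this path does the transition state lie? As computed, the transition state lies at 30% of the stretch of the path in which the bonds change. Judged by how far the bond changes have come, the transition state is early. The path runs in one stage.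

How high is that point? The calculation finds a barrier in electronic energy above the complex of the two partners at B3LYP-D3(BJ)/def2-SVP in the gas phase that comes to 12.6 kcal/mol. Beside it stands a barrier in electronic energy above the complex of the two partners at ωB97M-V/def2-TZVP//B3LYP-D3(BJ)/def2-SVP in the gas phase that comes to 14.9 kcal/mol.

How long are C4-C8 and S7-C6 at the transition state? On the computed path, at 30% of the stretch of the path in which the bonds change the electronic energy at B3LYP-D3(BJ)/def2-SVP in the gas phase is 12.6 kcal/mol above the complex of the two partners, with C4-C8 at 2.15 Å (bond order 0.31), S7-C6 at 2.88 Å (0.22).

The transition state has the s-trans shape, with the oxygen of the carbonyl group on C8 on the side of its bond to C8 away from the double bond C8-C6.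

Past the transition state we read C4-C8 and S7-C6 once more. Then, in the computed structures, at 99% of the stretch of the path in which the bonds change the electronic energy at B3LYP-D3(BJ)/def2-SVP in the gas phase is 18.0 kcal/mol below the complex of the two partners, with C4-C8 at 1.53 Å (bond order 0.95), S7-C6 at 2.08 Å (0.82).

The point at 99% of that stretch is not the path's end: its energy stands 5.2 kcal/mol above the minimum at the product end of the path. The calculation gives a reaction energy of -23.2 kcal/mol in electronic energy between the minima at the two ends of the path at B3LYP-D3(BJ)/def2-SVP in the gas phase. On the same geometries the more reliable ωB97M-V/def2-TZVP gives this step a reaction energy of -35.5 kcal/mol.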